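The methoxy group of `CO[C:7]([CH:5]=[CH2:9])=[CH2:8]` sits on C7, an inner carbon of a four-carbon chain, and C7 is directly bonded to the reacting end C8. The other inner carbon, C5, carries one hydrogen and no substituent, and it is directly bonded to the reacting end C9. Both reacting ends, C8 and C9, are unsubstituted methylene groups. The chain holds two carbon-carbon double bonds, one between C7 and C8 and one between C5 and C9, and a single bond joins C7 to C5. The partner is nitrosomethane, `C[N:2]=[O:3]`, with a methyl group on N2 and no substituent on O3; these two atoms are joined by a double bond, and both of them react. Two bonds form in this step: C8-N2 forms at the methylene end next to the methoxy-bearing carbon, and C9-O3 forms at the other methylene end. In the same step, C7-C5 rises to a double bond, and C8-C7, C5-C9 and N2-O3 each drop to a single bond. The product is `CO[C:7]1=[CH:5][CH2:9][O:3][N:2](C)[CH2:8]1`, a six-membered ring made up of O3, N2, C8, C7, C5 and C9 in that order. The methoxy group stays on C7, which is now a ring carbon of the one remaining carbon-carbon double bond. The methyl group stays on N2, which now stands in the ring between O3 and C8. C8 is a ring methylene group between N2 and C7, and C9 is a ring methylene group between C5 and O3.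

For this reaction's class there is a card, counted over 34 reactions that we computed ourselves; as drawn, each is a hetero-Diels-Alder reaction of a diene with a heterodienophile, and each has a path that joins its two ends; all of them are computed here along the path that takes the endo approach, form pairings other than those of a cyclopentadiene, a furan, butadiene, a 1-substituted open-chain diene or a 2-substituted open-chain diene with an aliphatic aldehyde, and have 7 to 9 non-hydrogen atoms in all. A barrier counts from the separated molecules; all energies are electronic, at ωB97M-V/def2-TZVP//B3LYP-D3(BJ)/def2-SVP in the gas phase. The card's median barrier is 13.6 kcal/mol, and eight of ten of its barriers lie between 11.8 kcal/mol and 19.4 kcal/mol. Tried on its own members, each left out in turn, the median of the others misses the calculated barrier by 2.8 kcal/mol on the mean; 59% of these estimates lie within two kcal/mol. This reaction's own estimate, made without it, is 13.5 kcal/mol. Its calculated barrier is 15.1 kcal/mol. Among the card's barriers this one lies inside the span that holds eight of ten. The estimate is 1.6 kcal/mol too low; this miss is smaller than the card's mean error, 2.8 kcal/mol. At the saddle point, C8-N2 measures 1.66 Å to 1.97 Å in eight of ten of the card's reactions, 1.93 Å by the card's estimate and 1.90 Å in the calculation; C9-O3 measures 2.06 Å to 2.64 Å in eight of ten of the card's reactions, 2.56 Å by the card's estimate and 2.61 Å in the calculation. Judged by how far the bond changes have come, the transition state is early.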